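`C[C:5]#[N:4].[H]/N=C/[CH:3]=O`

Bonds to make: C5-H3 and C3-N4, both new. Bond to break: C3-H3. That is my whole list of made and broken bonds. C5-N4 is a triple bond in `C[C:5]#[N:4]` and is drawn double in the product.

I look at the partners. The nitrile is `CC#N`. The other molecule is `[H]/N=C/[CH:3]=O`, with H3 on the carbonyl carbon C3. The product is `[H]/N=C/[C:3](=O)/[N:4]=[CH:5]/C`. I read it off atom by atom. N4 now sits on C3. The former H3 now sits on C5. The methyl group stays on C5, the oxygen stays on C3, and the imine end of the chain is drawn unchanged.

How do the atoms meet? C3, H3, C5 and N4 are the reacting atoms, and at the saddle point they form a ring of four atoms. All the changes stand in the same step.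

The geometries come from B3LYP-D3(BJ)/def2-SVP in the gas phase. Every other level is a single point on those structures.

My questions, left open for now. How high is the barrier at the geometry's own level? What do the two other levels give for it? Which way does each shift go, and by how much?

I fix the convention: what follows is electronic energy at B3LYP-D3(BJ)/def2-SVP in the gas phase wherever nothing else is named, with each barrier counted from the separated molecules.

Now the barriers, level by level: keeping the structures of the saddle point and of the minima on both sides as B3LYP-D3(BJ)/def2-SVP gave them, the barrier in electronic energy above the separated molecules in the gas phase is 57.6 kcal/mol at B3LYP-D3(BJ)/def2-SVP, 62.6 kcal/mol at M06-2X/def2-TZVP and 61.8 kcal/mol at ωB97M-V/def2-TZVP.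

Next, the shifts against the geometry's own level, in the same order. For the one, in electronic energy in the gas phase, the change from B3LYP-D3(BJ)/def2-SVP to M06-2X/def2-TZVP//B3LYP-D3(BJ)/def2-SVP raises the barrier, counted from the separated molecules, by 5.0 kcal/mol. For the other, in electronic energy in the gas phase, the change from B3LYP-D3(BJ)/def2-SVP to ωB97M-V/def2-TZVP//B3LYP-D3(BJ)/def2-SVP raises the barrier, counted from the separated molecules, by 4.3 kcal/mol.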